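I start with the drawing. Here is the step: `CO[C:1](=[O:4])[CH-:6][N+:3]#[C:5]c1ccc(Cl)cc1>>CO[c:1]1[o:4][c:5](-c2ccc(Cl)cc2)[n:3][cH:6]1`.

C6 carries the formal negative charge, one hydrogen and the ester group. C1 is the ester carbon. It holds the methoxy group and the carbonyl oxygen O4. N3 carries the formal positive charge and stands between C6 and C5. C5 carries a phenyl ring with chlorine at its para position. So the chain runs O4, C1, C6, N3, C5, and its two ends must meet. C5-O4 forms, and that is the one new bond. The product has a five-membered ring. C1-O4 drops to a single bond. C6-C1 rises to a double bond. C5-N3 is drawn triple on the left and double on the right.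

The step drawn here, read from left to right, is a ring closure of a C-acyl nitrile ylide to an oxazole.

That settles the drawing. Now the energy. I have two questions. How high is the saddle point above the reactant? How much does that number depend on the level? The saddle point and the minima on both sides were optimised at B3LYP-D3(BJ)/def2-SVP, and every other level is a single point on those geometries. For the numbers, here the level is B3LYP-D3(BJ)/def2-SVP in the gas phase, energies are told in electronic energy and a barrier is measured from the reactant at its lowest located minimum, save where something else is named.

I take the shifts one at a time. I keep the basis set and change the level's dispersion term: from B3LYP-D3(BJ)/def2-SVP to B3LYP/def2-SVP//B3LYP-D3(BJ)/def2-SVP the barrier, counted from the reactant at its lowest located minimum, rises by 1.4 kcal/mol; both barriers are in electronic energy in the gas phase. Now I change the basis set, and from B3LYP-D3(BJ)/def2-SVP to B3LYP-D3(BJ)/6-31G(d)//B3LYP-D3(BJ)/def2-SVP the barrier, counted from the reactant at its lowest located minimum, falls by 1.2 kcal/mol; both barriers are in electronic energy in the gas phase. I try another basis set, and from B3LYP-D3(BJ)/def2-SVP to B3LYP-D3(BJ)/def2-TZVP//B3LYP-D3(BJ)/def2-SVP the barrier, counted from the reactant at its lowest located minimum, moves by 0.7 kcal/mol: the two values count as about the same; both barriers are in electronic energy in the gas phase. Then I change functional and basis set both, and from B3LYP-D3(BJ)/def2-SVP to ωB97X-D/def2-TZVP//B3LYP-D3(BJ)/def2-SVP the barrier, counted from the reactant at its lowest located minimum, moves by 1.0 kcal/mol: the two values count as about the same; both barriers are in electronic energy in the gas phase.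

Now the barriers themselves, in that same order. On the geometries optimised at B3LYP-D3(BJ)/def2-SVP, the saddle point's and those of the minima on both sides, the barrier in electronic energy above the reactant at its lowest located minimum in the gas phase comes to 5.8 kcal/mol at B3LYP-D3(BJ)/def2-SVP, 7.2 kcal/mol at B3LYP/def2-SVP, 4.6 kcal/mol at B3LYP-D3(BJ)/6-31G(d), 6.5 kcal/mol at B3LYP-D3(BJ)/def2-TZVP and 6.8 kcal/mol at ωB97X-D/def2-TZVP.

One end of the path remains. Where does the product stand against the reactant at each level?

I begin at the geometry's own level, with a reaction energy of -25.1 kcal/mol between the reactant and the product, each at its lowest located minimum, in electronic energy at B3LYP-D3(BJ)/def2-SVP in the gas phase. Next I write down a reaction energy of -24.0 kcal/mol between the reactant and the product, each at its lowest located minimum, in electronic energy at B3LYP/def2-SVP//B3LYP-D3(BJ)/def2-SVP in the gas phase. The calculation then has a reaction energy of -26.8 kcal/mol between the reactant and the product, each at its lowest located minimum, in electronic energy at B3LYP-D3(BJ)/6-31G(d)//B3LYP-D3(BJ)/def2-SVP in the gas phase. After that comes a reaction energy of -22.4 kcal/mol between the reactant and the product, each at its lowest located minimum, in electronic energy at B3LYP-D3(BJ)/def2-TZVP//B3LYP-D3(BJ)/def2-SVP in the gas phase. I close the row with a reaction energy of -30.0 kcal/mol between the reactant and the product, each at its lowest located minimum, in electronic energy at ωB97X-D/def2-TZVP//B3LYP-D3(BJ)/def2-SVP in the gas phase.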